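Given `[c:3]1(cc(ncn1)Nc1sc2c(ncn(c2=O)-c2c(Cl)cccc2C)n1)[Cl:1].c1c[n-:7]nc1>>n1cn[c:3](cc1Nc1nc2c(s1)c(n(cn2)-c1c(C)cccc1Cl)=O)-[n:7]1cccn1.[Cl-:1]`, the forecaster thought of the chlorine-bearing carbon C3 and of where charge pushed into the ring would go. As drawn, the step is an attack of an anion at a halogen-bearing aromatic carbon. It reasoned that C3 stood next to one ring nitrogen and para to the other, so that both nitrogens should hold that charge well. The forecaster expected the amino group on that ring to donate into it and to deactivate it somewhat. It reasoned that the electron-poor fused thiazole-pyrimidinone system would pull much of that lone pair away, and that the ring should remain fairly electrophilic. The pyrazolide was thought to be a delocalised anion of moderate basicity and no aggressive nucleophile. In the gas phase the anion should sit against the acidic amino hydrogen or the ring edge, and that contact should be partly given up at the saddle point. The forecaster reasoned that this lost contact would raise the barrier, while a good leaving group in chloride and a bare anion in the gas phase should work the other way. The forecaster concluded that these effects would balance at one figure for the barrier. With chloride leaving and a stabilised nucleophile coming in, any adduct should be very shallow or absent. The forecaster pictured one transition state with a nearly tetrahedral C3. In that structure C3-Cl1 should be stretched, and C3-N7 should be partial and clearly above its final length.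

The scale is gas-phase electronic energy, from the two partners' complex. A neural network potential named OrbMol v2 gave geometries and energies. For this attack the computation gives a barrier that comes to 8.2 kcal/mol, and the blind guess of 12.0 kcal/mol for the barrier lay 3.8 kcal/mol too high. The step as a whole comes with a reaction energy of -29.9 kcal/mol from one end of the path to the other, the products lying together as one complex. Charges and Wiberg bond orders stem from GFN2-xTB. The substrate has taken up electron density at the saddle point, and the pyrazolide has given up electron density at the saddle point. The two bonds in question carry a bond order of 0.32 for C3-N7 in the transition state, beside a bond order of 0.93 for C3-Cl1. The new bond appears in the calculation as C3-N7 at 1.40 Å in the path's last minimum. Set against that stands C3-N7 at 2.10 Å at the saddle, and the forecast of 1.90 Å for C3-N7 ended up 0.20 Å too short. The bond to chlorine comes out as C3-Cl1 at 1.74 Å at the reactant end of the path. The other length of interest is C3-Cl1 at 1.76 Å in the transition state. The forecast of 2.02 Å for C3-Cl1 proved 0.26 Å too long. The barrier is counted from a single arrangement and conformer of the partners, and a lower one may exist. The potential approximates ωB97M-V/def2-TZVPD. The energy of the saddle point was lowered by three tenths of a kcal/mol, to agree with DFT on like steps.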